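A: Look at `C[C:3](=[O:8])[C@@H:4](c1ccoc1)[SiH3:1]>>C/[C:3]([O:8][SiH3:1])=[CH:4]/c1ccoc1`. Si1-C4 breaks and Si1-O8 forms, in the same step. The silyl group leaves carbon and lands on the carbonyl oxygen.

B: What joins those two atoms?

A: C3 does. As drawn, C4-C3 rises to a double bond and C3-O8 drops to a single bond. The ketone `CC(=O)[C@H]([SiH3])c1ccoc1` ends up as a silyl enol ether, with a silicon-oxygen bond in place of a silicon-carbon bond.

B: What else stands on those two carbons?

A: C3 carries a methyl group. C4 carries a hydrogen and the furan ring. That ring has five atoms, one of them oxygen, and it is drawn alike on both sides.

B: C4 starts with four different neighbours, then?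

A: Yes: Si1, C3, the hydrogen and the ring. In the alkene C4 keeps three neighbours, and the new double bond can take two arrangements of its groups.

B: There is the fork, then. The bonds are the same whichever way the reaction goes, and only the name of the alkene differs.

A: Right. The Z-alkene path ends in `C/C(=C/c1ccoc1)O[SiH3]`. The E-alkene path, drawn as `C[C:3](=[O:8])[C@H:4](c1ccoc1)[SiH3:1]>>C/[C:3]([O:8][SiH3:1])=[CH:4]\c1ccoc1`, ends in `C/C(=C\c1ccoc1)O[SiH3]`. The ketones drawn for the two paths are mirror images, but either enantiomer can take either path.

B: Which alkene comes with the lower barrier, and by how much? And what sets the two transition states apart?

A: Start at the transition states. The bond orders are of Wiberg's kind, in the IAO basis, at B3LYP-D3(BJ)/def2-SVP.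

B: How evenly do the breaking bond and the forming bond move on each path?

A: The Z-alkene path has a synchronicity of 0.94 at the Z-alkene transition state. The E-alkene path has a synchronicity of 0.99 at the E-alkene transition state.

B: Take the E-alkene case bond by bond. How does Si1-C4 stand against Si1-O8?

A: Si1-C4 and Si1-O8 are about equally far along at the E-alkene transition state.

B: Now the heights of the two saddle points.

A: Unless something else is named, an energy here is an electronic energy at ωB97M-V/def2-TZVP on geometries from B3LYP-D3(BJ)/def2-SVP in the gas phase, and a barrier is counted from the reactant at its lowest located minimum. In the calculation, going from the E-alkene path to the Z-alkene path raises the barrier in electronic energy above the reactant at its lowest located minimum at ωB97M-V/def2-TZVP//B3LYP-D3(BJ)/def2-SVP in the gas phase by 4.5 kcal/mol, from 24.1 kcal/mol to 28.6 kcal/mol.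

B: And the verdict between the two?

A: The E-alkene path is favoured over the Z-alkene path, of the paths computed.

B: What do the two optimised structures show at the bonds that change?

A: Set side by side, the two paths are about the same in the Si1-O8 distance, the Si1-C4 distance and the mean share of their change in bond order that the two forming and breaking bonds have made, all at the transition state.

B: Where on the path does each transition state stand?

A: The transition state is central in both paths.

B: That leaves the far ends of the paths, the two alkenes themselves. How do their reaction energies compare?

A: For the two products, the reaction energy in electronic energy between the separate, relaxed molecules of the two sides at ωB97M-V/def2-TZVP//B3LYP-D3(BJ)/def2-SVP in the gas phase on the Z-alkene path, -11.1 kcal/mol, is lower than that on the E-alkene path, -9.6 kcal/mol.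

B: And the barriers with the method used for the geometries alone?

A: With that method, the barrier in electronic energy above the reactant at its lowest located minimum at B3LYP-D3(BJ)/def2-SVP in the gas phase on the Z-alkene path, 31.9 kcal/mol, is higher than that on the E-alkene path, 27.0 kcal/mol.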